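`Fc1cc(F)cc(C[C:1]#[CH:2])c1.C[B:3](Cl)[Cl:5]`

Look at the alkyne the way you would when planning the addition. It is terminal: C2 carries a hydrogen, and C1 carries a methylene group that leads to a phenyl ring with two fluorine atoms. The boron partner has three groups on B3: a methyl group and two chlorine atoms, one of which is Cl5. The step as drawn is `Fc1cc(F)cc(C[C:1]#[CH:2])c1.C[B:3](Cl)[Cl:5]>>C[B:3](Cl)/[C:1](Cc1cc(F)cc(F)c1)=[CH:2]\[Cl:5]`. The step drawn here, read from left to right, is a haloboration of an alkyne, boron and the halogen adding to one side over four centres.

Reading the two sides, C1-B3 forms, C2-Cl5 forms and B3-Cl5 breaks. Boron keeps its methyl group and its other chlorine atom. The saddle point and the minima on both sides were optimised at B3LYP-D3(BJ)/def2-SVP. Two questions are open for anyone weighing this addition. How high is the barrier at the level that found these structures? How far does that number differ at other levels?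

The setting, unless another is named: electronic energy, B3LYP-D3(BJ)/def2-SVP, the gas phase, with a barrier measured from the separated molecules. For this addition, the calculation finds a barrier of 16.5 kcal/mol in electronic energy above the separated molecules at B3LYP-D3(BJ)/def2-SVP in the gas phase. A single point on the optimised structures brings a barrier of 17.2 kcal/mol in electronic energy above the separated molecules at PBE0-D3(BJ)/def2-TZVP//B3LYP-D3(BJ)/def2-SVP in the gas phase. The next single point brings a barrier of 20.6 kcal/mol in electronic energy above the separated molecules at ωB97M-V/def2-TZVP//B3LYP-D3(BJ)/def2-SVP in the gas phase. The third one brings a barrier of 20.7 kcal/mol in electronic energy above the separated molecules at ωB97X-D/6-311+G(d,p)//B3LYP-D3(BJ)/def2-SVP in the gas phase.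

What about the whole step, with the product set against the two starting materials? The level of the optimisation gives a reaction energy of -18.6 kcal/mol in electronic energy between the separate, relaxed molecules of the two sides at B3LYP-D3(BJ)/def2-SVP in the gas phase. The first single point gives a reaction energy of -19.4 kcal/mol in electronic energy between the separate, relaxed molecules of the two sides at PBE0-D3(BJ)/def2-TZVP//B3LYP-D3(BJ)/def2-SVP in the gas phase. The second comes out at a reaction energy of -14.9 kcal/mol in electronic energy between the separate, relaxed molecules of the two sides at ωB97M-V/def2-TZVP//B3LYP-D3(BJ)/def2-SVP in the gas phase. The third comes out at a reaction energy of -15.9 kcal/mol in electronic energy between the separate, relaxed molecules of the two sides at ωB97X-D/6-311+G(d,p)//B3LYP-D3(BJ)/def2-SVP in the gas phase.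

Now back to the barrier, with each single point set against the level of the optimisation, in the same order. In electronic energy in the gas phase, the change from B3LYP-D3(BJ)/def2-SVP to PBE0-D3(BJ)/def2-TZVP//B3LYP-D3(BJ)/def2-SVP moves the barrier, counted from the separated molecules, by 0.7 kcal/mol: the two values count as about the same. Next, in electronic energy in the gas phase, the change from B3LYP-D3(BJ)/def2-SVP to ωB97M-V/def2-TZVP//B3LYP-D3(BJ)/def2-SVP raises the barrier, counted from the separated molecules, by 4.1 kcal/mol. Finally, in electronic energy in the gas phase, the change from B3LYP-D3(BJ)/def2-SVP to ωB97X-D/6-311+G(d,p)//B3LYP-D3(BJ)/def2-SVP raises the barrier, counted from the separated molecules, by 4.2 kcal/mol.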